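`C[N:4]1[C:9](=[O:8])[C:1](=O)[C:5](Cl)=[C:7]1c1c(F)c(F)c(F)c(F)c1F>>C/[N:4]=[C:7](\c1c(F)c(F)c(F)c(F)c1F)[C:5](Cl)=[C:1]=O.[C-:9]#[O+:8]`

`C[N:4]1[C:9](=[O:8])[C:1](=O)[C:5](Cl)=[C:7]1c1cccc(C#N)c1>>C/[N:4]=[C:7](\c1cccc(C#N)c1)[C:5](Cl)=[C:1]=O.[C-:9]#[O+:8]`

The pair shown is made of two reactions of a single class: each time, from left to right as drawn, a loss of carbon monoxide from a pyrrole-2,3-dione to an imidoylketene.

Both the pentafluorophenyl member and the 3-cyanophenyl member are built on the same core. The left-hand side of each is one molecule: a five-membered ring of one nitrogen and four carbons, with a methyl group on the nitrogen, two neighbouring carbonyl groups, and a carbon-carbon double bond that carries a chlorine at one end and an aryl group at the other. The right-hand side of each is two molecules: an open-chain imidoylketene and carbon monoxide. C9 and O8 make up the carbon monoxide, and N4, C7, C5 and C1 stand in a row in the open chain.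

Two bonds of the ring are gone on the right-hand side: N4-C9 and C9-C1. N4-C7 rises to a double bond, the imine of the open chain. C5-C7 drops to a single bond. C1-C5 rises to a double bond, which gives the ketene unit. C9-O8, a double bond on the left-hand side, is the triple bond of carbon monoxide on the right-hand side.

The one group that is changed is the aryl group on C7: pentafluorophenyl in one member, 3-cyanophenyl in the other. On both sides of each reaction it is bonded directly to C7, an atom whose bonds change. N4 and C5 stand next to C7, and C9 and C1 each stand two bonds from it.

The structures of reactants and products were optimised once, at B3LYP-D3(BJ)/def2-SVP, and their harmonic frequencies come from that level too; the level B3LYP-D3(BJ)/def2-SVP and the gas phase are common to the four reaction energies; right-hand side less left-hand side, taken between the separate, relaxed molecules of the two sides: that is either member's reaction energy; which member has the lower, that is the more negative, reaction energy is said only for differences above 1.0 kcal/mol; each free energy is that of ideal gases at 1 atm and 298.15 K; both reactions split one molecule into two; the entropy gained with the new free motion enters only the free energy, with a minus sign.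

The reaction energies in electronic energy are 43.8 kcal/mol (the pentafluorophenyl member) and 45.7 kcal/mol (the 3-cyanophenyl member); the pentafluorophenyl member's reaction energy is the lower of the two, by 1.9 kcal/mol.

The pentafluorophenyl member has a reaction energy of 27.1 kcal/mol in free energy, the 3-cyanophenyl member one of 28.8 kcal/mol: the pentafluorophenyl member is lower in reaction energy by 1.7 kcal/mol.

Run the 3-cyanophenyl member's reaction forwards and the pentafluorophenyl member's backwards, on paper: the energy of that exchange is the 3-cyanophenyl member's reaction energy less the pentafluorophenyl member's.

On going from electronic energy to free energy the reaction energy of the pentafluorophenyl member shifts by -16.7 kcal/mol, the one of the 3-cyanophenyl member by -16.9 kcal/mol; with its sign, the difference is +1.9 kcal/mol before and +1.7 kcal/mol after the change, 0.2 kcal/mol apart.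

For 252 counted pairs from 158 reactions of the class, a reaction energy shifts by 16.5 kcal/mol in the median, a difference by 0.4 kcal/mol (sizes only); eight in ten differences change by 0.9 kcal/mol at most; a lower member can be named in electronic energy in 196 pairs: in free energy the same member is lower in 190, the other in none, and the call is too close in 6; this pair is one of the pairs counted for the class.

For a pair of the class that was not counted, the difference in free energy can be put equal to the one in electronic energy, a rule that is off by 0.9 kcal/mol or less eight times out of ten; the ranking is kept in 190 of 196 ranked pairs; single reaction energies are shifted at least twice as much, 16.5 kcal/mol against 0.4 kcal/mol in the median; what is measured is the change of the kind of energy, not the error of the harmonic treatment.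

For this pair the rule is off by 0.2 kcal/mol, a miss within the 0.9 kcal/mol that covers eight pairs in ten; the pentafluorophenyl member stays the lower member, in electronic energy and in free energy.

How often such an estimate holds was counted on some computed cases of the class; for further cases it may hold less often.

B3LYP-D3(BJ)/def2-SVP puts the electronic reaction energies too high: on the same geometries ωB97M-V/def2-TZVP gives +33.5 kcal/mol for the pentafluorophenyl member and +35.3 kcal/mol for the 3-cyanophenyl member.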